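`COC(=O)c1ccc([C@@H:3]2[CH:5]=[CH:8][CH2:1][S@@:2](=O)[O:6]2)cc1`

A: Look at C3 in `COC(=O)c1ccc([C@@H:3]2[CH:5]=[CH:8][CH2:1][S@@:2](=O)[O:6]2)cc1`: it carries a hydrogen, O6, C5 and an aryl ring, and that aryl ring bears a methyl ester group para to C3.

B: And next to C3?

A: C5 is an alkene carbon, double-bonded to C8, and C8 is joined to C1, a methylene carbon.

B: What closes the ring at the far end?

A: C1 is bonded to S2 and S2 is bonded to O6, so the drawn ring has six members: C3, C5, C8, C1, S2 and O6. S2 also bears a second oxygen outside the ring, double-bonded to it.

B: What does the step make of this ring?

A: The reaction as drawn is `COC(=O)c1ccc([C@@H:3]2[CH:5]=[CH:8][CH2:1][S@@:2](=O)[O:6]2)cc1>>COC(=O)c1ccc(/[CH:3]=[CH:5]/[CH:8]=[CH2:1])cc1.O=[S:2]=[O:6]`. The four carbons C3, C5, C8 and C1 end as the diene of `[CH2:1]=[CH:8]/[CH:5]=[CH:3]/c1ccc(C(=O)OC)cc1`, with the aryl ring on C3 and a methylene end at C1, and the sulfur leaves with both its oxygens as sulfur dioxide.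

B: Which ring bonds are lost?

A: C1-S2 and C3-O6 break, so two bonds break, and no new bond forms as drawn.

B: And the bonds that stay?

A: C1-C8 rises to a double bond, C5-C3 rises to a double bond, and C8-C5 drops to a single bond. O6-S2 rises to a double bond, so S2 ends with two double bonds to oxygen.

B: What becomes of the stereocentres?

A: C3 and S2 are stereocentres as drawn. In the diene C3 is an alkene carbon, with the aryl ring trans across C5-C3.

B: What shape does the saddle point have?

A: It is exo, and at the transition state the reacting atoms form a ring of six atoms.

B: How high is the barrier?

A: No structure was relaxed in a solvent: each number there rests on single points at the gas-phase geometries and is set against the gas phase; energies are electronic, at B3LYP-D3(BJ)/def2-SVP, the barrier counted from the minimum at the reactant end of the path; 0.5 kcal/mol or less counts as about the same. The calculation finds a barrier of 15.7 kcal/mol in the gas phase for the loss of sulfur dioxide from the ring.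

B: For acetonitrile, the conductor-like model lowers the barrier by 0.5 kcal/mol; SMD lowers it by 0.5 kcal/mol: both count as about the same as in the gas phase.

A: For toluene, the conductor-like model lowers the barrier by 0.2 kcal/mol; SMD lowers it by 0.1 kcal/mol: both count as about the same as in the gas phase.

B: In the conductor-like model the barrier comes out about the same in acetonitrile and in toluene: 0.3 kcal/mol apart.

A: Charges are IAO charges. The labelled atoms are C1, the methylene carbon; C3, the carbon bearing the aryl ring; C5 and C8, the two alkene carbons; S2, the ring sulfur; and O6, the ring oxygen; C1-S2 and C3-O6 break, C1-C8, C5-C3 and O6-S2 rise to double bonds, and C8-C5 drops to a single bond.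

B: Signs aside, the labelled atoms bear about as much charge at the transition state as at the reactant end of the path. In every 100 steps computed alike whose labelled atoms bear about as much charge, signs aside, at the transition state, acetonitrile in the conductor-like model lowers the barrier in 46, raises it in 18 and leaves it about the same in 36: this step belongs to the 36 with about the same barrier; in SMD acetonitrile leaves this step's barrier about the same.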